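You start where the forecaster started, with one glance at the structures: a ring carrying two carbonyl groups and a bromine should be a very reactive partner for the other molecule.

The step drawn here, read from left to right, is a Diels-Alder reaction.

Partner A is `[CH2:3]=[CH:9][C:2](=[CH2:8])C(F)(F)F`, which bears C2, C3, C8 and C9, and partner B is `O=C1C=CC(=O)[C:1](Br)=[CH:7]1`, which bears C1 and C7.

What can you read off the drawing? The trifluoromethyl group stands on C2 and the bromine on C1, while C7 carries a hydrogen. Compare the two sides and you see that C3-C1 and C8-C7 form, so a new six-membered ring closes. C9-C2 rises to a double bond, and C3-C9, C2-C8 and C1-C7 each drop to a single bond.

How high should the climb be? The forecaster reasoned that the trifluoromethyl group would make partner A electron-poor and would weaken the flow of electrons from partner A to partner B. The forecaster expected that to push the barrier up, and it reasoned that the reactivity of partner B would still hold the barrier in check.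

What about the two new bonds? The forecaster argued that the bond to the brominated C1 would lag. It reasoned that the bond to the unsubstituted carbon C7 would form more fully. The forecaster thought that the trifluoromethyl group would pull less on C8 than on C3 (a mistaken premise, since C8 is nearer the group and should feel its pull more), and that this would make C8-C7 the shorter of the two.

And the look of the transition state? The forecaster reasoned that two new sigma bonds would be gained at the expense of two pi bonds, and that the step would release a great deal of energy. The forecaster concluded that the transition state would be early, with both forming bonds still long.

Now the calculation. It locates a saddle point with a single imaginary frequency of 431i cm-1, on the endo path, where the reacting atoms form a ring of six atoms. The path has a single stage. Watch the two new bonds in that vibration: C3-C1 makes up 46% of the stretching of the two forming bonds in the imaginary mode, and C8-C7 makes up 54% of the stretching of the two forming bonds in the imaginary mode.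

What do these bonds measure at the saddle point? The computed structure has C3-C1 measuring 2.36 Å at the transition state. The forecast of 2.45 Å for C3-C1 came out 0.09 Å too long, which counts as a hit. Turn to the other side of the new ring, where the optimised geometry has C8-C7 measuring 2.13 Å. The forecast of 2.15 Å for C8-C7 came out 0.02 Å too long, which counts as a hit. For scale, you can set beside them C3-C1 measuring 1.52 Å at the product end of the path and C8-C7 measuring 1.55 Å.

Lengths are one measure, and you want a second. Here is a word on terms: by bond order is meant the Wiberg bond order in the IAO basis, by charge the IAO charge, at B3LYP-D3(BJ)/def2-SVP.

How far have the bonds come? The saddle point has C3-C1 with a bond order of 0.29 at the transition state and C8-C7 with a bond order of 0.41. Inside partner A you find C9-C2 with a bond order of 1.35, C3-C9 with a bond order of 1.52 and C2-C8 with a bond order of 1.42. Inside partner B you find C1-C7 with a bond order of 1.39. Measured against the whole change, C3-C1 has made 28% of its change in bond order, and C8-C7 has made 42% of its change in bond order. The two forming bonds have made 35% of their change in bond order on average, and the calculation assigns a synchronicity of 0.81 at the transition state. The blind forecast that the transition state would be early holds: this is an early transition state.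

Now to the energies. Unless something else is named, an energy here is an enthalpy at ωB97M-V/def2-TZVP on geometries from B3LYP-D3(BJ)/def2-SVP in the gas phase, and a barrier is counted from the separated molecules. The step as a whole carries a reaction energy in enthalpy between the separate, relaxed molecules of the two sides at ωB97M-V/def2-TZVP//B3LYP-D3(BJ)/def2-SVP in the gas phase that comes to -45.3 kcal/mol.

What must be paid to reach the saddle point? Deforming the partners is the price, and here the electronic distortion energy of partner B at B3LYP-D3(BJ)/def2-SVP in the gas phase, 11.7 kcal/mol, is smaller than that of partner A, 20.5 kcal/mol. Bring in the interaction between the deformed partners, and the 20.5 kcal/mol of electronic energy to distort partner A, the 11.7 kcal/mol of electronic energy to distort partner B and the electronic interaction energy of -25.5 kcal/mol between them add up to the barrier of 6.7 kcal/mol in electronic energy above the separated molecules at B3LYP-D3(BJ)/def2-SVP in the gas phase. For the enthalpy, the calculation arrives at a barrier in enthalpy above the separated molecules at ωB97M-V/def2-TZVP//B3LYP-D3(BJ)/def2-SVP in the gas phase that comes to 14.6 kcal/mol. The blind forecast of 17.0 kcal/mol for the barrier in enthalpy above the separated molecules at ωB97M-V/def2-TZVP//B3LYP-D3(BJ)/def2-SVP in the gas phase came out 2.4 kcal/mol too high.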